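Which groups sit on the reacting atoms of `C/[CH:1]=[N:8]\[C:2](O)=[CH:7]\C>>C[C@H:1]1[N:8]=[C:2](O)[C@H:7]1C`? C1 and C7 each bear a methyl group and one hydrogen, C2 bears a hydroxyl group, and N8 is bonded to C1 and C2 alone.

The bonds that change in this step: a carbon-carbon bond forms, a carbon-nitrogen single bond becomes a double bond, a carbon-carbon double bond becomes a single bond and a carbon-nitrogen double bond becomes a single bond; the members of its class, steps that start from one molecule, drawn from a public data set and recomputed here, share this pattern. The class takes in which changing bonds share an atom and leaves out all else in a structure; in size the members go up to 10 non-hydrogen atoms.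

How are these atoms linked in the reactant `C/[CH:1]=[N:8]\[C:2](O)=[CH:7]\C`? It is an open chain with the sequence C1, N8, C2, C7, and a methyl group at either end. C1-N8 and C2-C7 are its two double bonds, and the C2-N8 single bond joins them.

Which bonds change? C1 and C7, the ends of that sequence of four atoms, are the atoms that join, and C1-C7 forms. C1-N8 drops to a single bond, C2-C7 drops to a single bond, and C2-N8 rises to a double bond. At the transition state the reacting atoms form a ring of four atoms.

What is new in the product `C[C@@H:7]1[C:2](O)=[N:8][C@@H:1]1C`? It holds a four-membered ring, closed by the new C1-C7 bond. C1 now bears N8, C7, a methyl group and one hydrogen, C7 bears C1, C2, a methyl group and one hydrogen, and the hydroxyl carbon C2 is part of the one double bond of the ring.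

Counted from the minimum at the reactant end of the path: electronic energies, gas phase, geometries from B3LYP-D3(BJ)/def2-SVP throughout.

This step's barrier reads 36.4 kcal/mol at B3LYP-D3(BJ)/def2-SVP and 35.7 kcal/mol at ωB97M-V/def2-TZVP, a move by -0.7 kcal/mol. Its class, 289 steps computed alike, has a median of -0.8 kcal/mol for that change, with eight of ten from -3.4 kcal/mol to +0.7 kcal/mol: this step lies inside that span.

A median move of -0.8 kcal/mol is less than the scatter around it: the allowance counts for more than the median; what carries over to a next step computed alike is the barrier at B3LYP-D3(BJ)/def2-SVP plus the class's median, with an allowance of 2.6 kcal/mol, as an estimate of the barrier at ωB97M-V/def2-TZVP: of the steps counted, eight of ten or more bear that out. If nothing is added, this step's barrier at B3LYP-D3(BJ)/def2-SVP is 0.7 kcal/mol off the one at ωB97M-V/def2-TZVP; adding the median gives 35.6 kcal/mol and leaves 0.1 kcal/mol: within the allowance. This step is itself among the 289 steps counted.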